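`COc1cccc([C:4]2=[C:6](C)[CH2:1][O:9][C:5](=O)[CH2:8]2)c1`

As drawn, C4 carries a meta-methoxyphenyl group and C6 a methyl group, and the ring double bond joins these two carbons. Next to them stand two methylene carbons: C1 is bonded to C6 and to the ring oxygen O9, and C8 is bonded to C4 and to the carbonyl carbon C5. C5 bears a carbonyl oxygen in addition to O9, so C5 and O9 belong to an ester group. The methoxy group stands on the aryl ring, meta to the ring carbon attached to C4, and no atom of the aryl ring is among the labelled atoms. The molecule as a whole, `COc1cccc(C2=C(C)COC(=O)C2)c1`, is a six-membered cyclic ester with one double bond in the ring. Its labelled form is `COc1cccc([C:4]2=[C:6](C)[CH2:1][O:9][C:5](=O)[CH2:8]2)c1`, and the change under discussion is written `COc1cccc([C:4]2=[C:6](C)[CH2:1][O:9][C:5](=O)[CH2:8]2)c1>>COc1cccc([C:4]([C:6](C)=[CH2:1])=[CH2:8])c1.O=[C:5]=[O:9]`.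

The ring opens at two places: C8-C5 breaks and C1-O9 breaks. C8-C4 rises to a double bond, C6-C1 rises to a double bond and O9-C5 rises to a double bond, while C4-C6 drops to a single bond. The equation as drawn shows the two ends of this change; it does not show the sequence in which these bonds change. C5 departs with both of its oxygens, O9 and the carbonyl oxygen, as carbon dioxide, `O=C=O`. The four carbons C8, C4, C6 and C1 remain as an open chain in that order, the diene `[CH2:1]=[C:6](C)[C:4](=[CH2:8])c1cccc(OC)c1`, with C8 and C1 as its methylene ends. The meta-methoxyphenyl group stays on C4 and the methyl group stays on C6, so these two groups end up on the inner carbons of the diene, which a single bond joins.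

As drawn, this reaction is a retro-hetero-Diels-Alder loss of carbon dioxide from a 3,6-dihydro-2-pyranone to a diene; a card of that class is counted over 38 such reactions that we have computed ourselves, each with a path that joins its two ends; all of them start from a 3,6-dihydro-2-pyranone with groups at positions 4 and 5, and have an aryl or hetaryl group as their varied group; the card was counted without this reaction, of which the same holds. A barrier counts from the minimum at the reactant end of the path; all energies are electronic, at ωB97M-V/def2-TZVP//B3LYP-D3(BJ)/def2-SVP in the gas phase. From 43.0 kcal/mol to 48.5 kcal/mol run the middle eight tenths of the card's barriers; their median, 44.5 kcal/mol, is what the card estimates for this reaction. As an estimate for a member left out, the median of the others has a mean absolute error of 1.7 kcal/mol; for 71% of the members it lies within two kcal/mol. Calculated, this reaction's barrier is 42.7 kcal/mol. This barrier lies under the lower end of the span in which eight of ten of the card's barriers lie. The estimate missed by 1.8 kcal/mol, too high; that is about as large as the card's mean error of 1.7 kcal/mol. At the saddle point, C8-C5: between 1.70 Å and 1.78 Å in eight of ten of the card's reactions, 1.75 Å in their median, which is the estimate, 1.70 Å in the calculation, 0.05 Å apart; C1-O9: between 2.17 Å and 2.25 Å in eight of ten of the card's reactions, 2.22 Å in their median, which is the estimate, 2.27 Å in the calculation, 0.05 Å apart. Judged by how far the bond changes have come, the transition state is central.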